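`CO[C:6](C)=[C:3]=O.FC(F)C[CH:1]=[O:4]`

On C6 sit a methoxy group and a methyl group, and C6 is doubly bonded to C3, which carries a doubly bonded oxygen and nothing else. In the partner, C1 bears a hydrogen, a methylene group that leads on to a difluoromethyl carbon, and O4 as its doubly bonded oxygen. The whole change reads `CO[C:6](C)=[C:3]=O.FC(F)C[CH:1]=[O:4]>>CO[C@@:6]1(C)[C:3](=O)[O:4][C@@H:1]1CC(F)F`. Two bonds form, C6-C1 and C3-O4. C6-C3 drops to a single bond, and so does C1-O4. The atoms C6, C3, O4 and C1 make up a four-membered ring in `CO[C@@]1(C)C(=O)O[C@@H]1CC(F)F`.

How high is the saddle point on the way to that ring? The saddle point and the minima on both sides were optimised at B3LYP-D3(BJ)/def2-SVP, and every other level named here is a single point on those geometries. Barriers are counted from the separated molecules; unless something else is named they are given in electronic energy, in the gas phase, at B3LYP-D3(BJ)/def2-SVP. The calculation has a barrier in electronic energy above the separated molecules at B3LYP-D3(BJ)/def2-SVP in the gas phase that comes to 9.2 kcal/mol. For the step from end to end it has a -43.4 kcal/mol reaction energy in electronic energy between the separate, relaxed molecules of the two sides at B3LYP-D3(BJ)/def2-SVP in the gas phase.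

What share of that barrier belongs to the dispersion term? At B3LYP-D3(BJ)/def2-SVP, in electronic energy, the D3(BJ) dispersion term lowers the barrier, counted from the separated molecules, by 7.8 kcal/mol. With the term left out, the step shows a barrier in electronic energy above the separated molecules at B3LYP/def2-SVP//B3LYP-D3(BJ)/def2-SVP in the gas phase that comes to 17.0 kcal/mol. Its counterpart for the whole step is a -36.8 kcal/mol reaction energy in electronic energy between the separate, relaxed molecules of the two sides at B3LYP/def2-SVP//B3LYP-D3(BJ)/def2-SVP in the gas phase.

What does M06-2X/6-311+G(d,p) give on the same structures? On those geometries the step shows a barrier in electronic energy above the separated molecules at M06-2X/6-311+G(d,p)//B3LYP-D3(BJ)/def2-SVP in the gas phase that comes to 15.8 kcal/mol. For the whole step there is a -42.9 kcal/mol reaction energy in electronic energy between the separate, relaxed molecules of the two sides at M06-2X/6-311+G(d,p)//B3LYP-D3(BJ)/def2-SVP in the gas phase. In electronic energy in the gas phase, the change from B3LYP-D3(BJ)/def2-SVP to M06-2X/6-311+G(d,p)//B3LYP-D3(BJ)/def2-SVP raises the barrier, counted from the separated molecules, by 6.6 kcal/mol.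

And with the basis set changed to that of M06-2X/def2-TZVP? Here the step shows a barrier in electronic energy above the separated molecules at M06-2X/def2-TZVP//B3LYP-D3(BJ)/def2-SVP in the gas phase that comes to 16.5 kcal/mol. Beside it stands a -41.9 kcal/mol reaction energy in electronic energy between the separate, relaxed molecules of the two sides at M06-2X/def2-TZVP//B3LYP-D3(BJ)/def2-SVP in the gas phase. In electronic energy in the gas phase, the change from B3LYP-D3(BJ)/def2-SVP to M06-2X/def2-TZVP//B3LYP-D3(BJ)/def2-SVP raises the barrier, counted from the separated molecules, by 7.3 kcal/mol.

What, then, does ωB97X-D/def2-TZVP give? On the same geometries the step has a barrier in electronic energy above the separated molecules at ωB97X-D/def2-TZVP//B3LYP-D3(BJ)/def2-SVP in the gas phase that comes to 17.7 kcal/mol. The two sides of the step stand apart by a -42.6 kcal/mol reaction energy in electronic energy between the separate, relaxed molecules of the two sides at ωB97X-D/def2-TZVP//B3LYP-D3(BJ)/def2-SVP in the gas phase. In electronic energy in the gas phase, the change from B3LYP-D3(BJ)/def2-SVP to ωB97X-D/def2-TZVP//B3LYP-D3(BJ)/def2-SVP raises the barrier, counted from the separated molecules, by 8.5 kcal/mol.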